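On seeing the structures, the forecaster thought of two polarised bonds on one molecule, one at its nitrogen and one at its boron. The reaction in question is `COC(=O)C[NH2+:8][BH3-:1].N#CC[N:9]=[CH2:7]>>COC(=O)C[NH:8][BH2:1].N#CC[NH:9][CH3:7]`. As drawn, from left to right, this step is a transfer of two hydrogens from an amine borane to an imine. Partner A is `[BH3-:1][NH2+:8]CC(=O)OC`, which bears B1, H8, H1 and N8, and partner B is `[CH2:7]=[N:9]CC#N`, which bears C7 and N9.

Partner A carries H8 on N8 and H1 on B1, and an ester group stands one carbon away from N8. In partner B, C7 and N9 share a double bond, and a cyano group stands one carbon away from N9. As drawn, H8-N9 and H1-C7 form, and H8-N8 and B1-H1 break. C7-N9 drops to a single bond.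

The forecaster pictured one pass in which H1 would move to C7 as a hydride and H8 would move to N9 as a proton. It reasoned that the ester group should pull electron density and make the proton on N8 easier to hand over. It argued that the cyano group should draw density out of the imine and leave N9 basic enough to take the proton. The forecaster concluded that both effects should lower the barrier, and it guessed a figure for the climb on that ground. For the geometry, the forecaster expected B1-H1 to be stretched noticeably but unbroken, and it expected H1-C7 to stay somewhat longer than a finished bond. The forecaster reasoned that a strong new carbon-hydrogen bond should make the step exothermic and push the transition state toward the reactant side. The forecaster concluded that the transition state should be central once the partial hydride progress was weighed in.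

The opening question for the calculation is the height of the climb. The setting, unless another is named: electronic energy, ωB97M-V/def2-TZVP//B3LYP-D3(BJ)/def2-SVP, the gas phase, with a barrier measured from the separated molecules. With the saddle point and the minima on both sides kept as optimised at B3LYP-D3(BJ)/def2-SVP, the barrier in electronic energy above the separated molecules in the gas phase comes to 3.8 kcal/mol at PBE0-D3(BJ)/def2-TZVP, 7.8 kcal/mol at ωB97X-D/6-311+G(d,p) and 11.1 kcal/mol at ωB97M-V/def2-TZVP. The blind forecast of 18.0 kcal/mol for the barrier in electronic energy above the separated molecules at ωB97M-V/def2-TZVP//B3LYP-D3(BJ)/def2-SVP in the gas phase was 6.9 kcal/mol too high. Over the whole step the calculation has a reaction energy that comes to -32.5 kcal/mol between the separate, relaxed molecules of the two sides, in electronic energy at ωB97M-V/def2-TZVP//B3LYP-D3(BJ)/def2-SVP in the gas phase.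

The saddle point can also be taken apart into its two partners. It demands 25.8 kcal/mol of electronic energy to distort partner A into its transition-state shape at B3LYP-D3(BJ)/def2-SVP in the gas phase. It also demands 10.9 kcal/mol of electronic energy to distort partner B into its transition-state shape at B3LYP-D3(BJ)/def2-SVP in the gas phase. Set against these stands an electronic interaction energy of -35.2 kcal/mol between the two distorted partners at the transition state at B3LYP-D3(BJ)/def2-SVP in the gas phase.

Next comes the geometry, beginning at boron, the atom that H1 leaves. The optimised structures have a B1-H1 distance of 1.23 Å at the reactant end of the path and a B1-H1 distance of 1.38 Å at the transition state. The forecast of 1.38 Å for B1-H1 was exactly right, which counts as a hit.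

H1 then has to arrive at C7. The end of the path offers an H1-C7 distance of 1.11 Å at the product end of the path, and the saddle point offers an H1-C7 distance of 1.45 Å at the transition state. The forecast of 1.50 Å for H1-C7 was 0.05 Å too long, which counts as a hit.

H8 travels between the two nitrogens. The calculation places an H8-N8 distance of 1.04 Å at the reactant end of the path beside an H8-N8 distance of 1.19 Å at the transition state. On the receiving side it has an H8-N9 distance of 1.41 Å and an H8-N9 distance of 1.02 Å at the product end of the path. The path runs in one stage.

How far has each bond come at the saddle point? Bond orders are Wiberg bond orders in the IAO basis and charges are IAO charges, at B3LYP-D3(BJ)/def2-SVP. Of the two forming bonds, the bond order of H8-N9 at the transition state, 0.34, is smaller than that of H1-C7, 0.40. Of the two breaking bonds, the bond order of H8-N8 at the transition state, 0.55, and that of B1-H1, 0.54, are about the same. Two further bonds belong to the picture, with a bond order of 1.44 for C7-N9 at the transition state and a bond order of 0.92 for B1-N8.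

Charge moves between the molecules as well: partner A has given up 0.17 e of charge at the transition state, and partner B has taken up 0.17 e of charge at the transition state. At boron the calculation has B1 with a charge of -0.36 e at the reactant end of the path and B1 with a charge of -0.21 e at the transition state.

Around H8, H8-N8 has covered 31% of the way to its product bond order, and H8-N9 has covered 32% of the way to its product bond order. At the transition state, H8-N9 and H8-N8 are about equally far along. Around H1, B1-H1 has covered 44% of the way to its product bond order at the transition state, and H1-C7 has covered 42% of the way to its product bond order. B1-H1 and H1-C7 are about equally far along at the transition state. The four forming and breaking bonds have made 37% of their change in bond order on average at the transition state, with a synchronicity of 0.90 at the transition state. The blind forecast that the transition state would be central does not hold: this is an early transition state.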